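What could the forecaster see, and what not? It had the two structures, the list of bonds that change, and the question. It had no number.

I start from the same place. The reactant is `[CH3:6][C@H:1]1[CH2:7]O[C:9]1=[O:2]`, a ring of four atoms with a methyl group on C1. The product is `[CH2:6]=[CH:1][C:9]([OH:2])=[O+][CH2-:7]`, an open chain. I read the changes off the drawing. C1-C7 breaks, and that opens the ring. C6-H6 breaks at the methyl group. O2-H6 forms at the carbonyl oxygen. In the drawn product C7 bears a formal negative charge and the former ring oxygen a formal positive one. C6-C1 rises to a double bond, as does the bond from C9 to the former ring oxygen, and C9-O2 drops to a single bond.

Now the forecast. The forecaster reasoned that the electrons of the ring bond would end on C7 as a bare carbanion. It thought such a charge-separated product should be a very poor one in the gas phase. The forecaster concluded that the step should be strongly uphill, and that the transition state should therefore be late. The forecaster expected a barrier beyond ordinary ring-opening values. It reasoned that the carbanion character would appear only once the ring bond is nearly gone, so that bond should be essentially broken at the transition state. The hydrogen was expected to be on its way to the oxygen but not yet attached, with its bond to the methyl carbon substantially elongated.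

I commit to that picture and move to the calculation. Geometry comes before energy. The calculation starts from C1-C7 measuring 1.54 Å at the reactant end of the path and C6-H6 measuring 1.10 Å. At the saddle point it gives 1.03 Å for O2-H6 and 1.97 Å for C1-C7 and 2.09 Å for C6-H6 at the transition state.

How far has each bond gone? One convention is needed: the bond orders are of Wiberg's kind, in the IAO basis and the charges are IAO charges, at B3LYP-D3(BJ)/def2-SVP. By that count, C6-H6 stands at 87% of its change in bond order at the transition state, and O2-H6 stands at 80% of its change in bond order. The guess that the hydrogen would not yet be attached to the oxygen does not hold: that bond is already largely formed. For the ring bond, C1-C7 stands at 47% of its change in bond order. As for the sequence, along the path C6-H6 changes before C1-C7. The calculation also gives C7 with a charge of -0.04 e at the reactant end of the path and C7 with a charge of -0.21 e at the transition state.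

Now I need an energy. The convention: the level is ωB97M-V/def2-TZVP//B3LYP-D3(BJ)/def2-SVP in the gas phase and the energies are given in electronic energy, unless something else is named; a barrier is counted from the minimum at the reactant end of the path. The calculation gives a barrier of 96.9 kcal/mol in electronic energy above the minimum at the reactant end of the path at ωB97M-V/def2-TZVP//B3LYP-D3(BJ)/def2-SVP in the gas phase. For the whole step it gives a reaction energy of 87.7 kcal/mol in electronic energy between the minima at the two ends of the path at ωB97M-V/def2-TZVP//B3LYP-D3(BJ)/def2-SVP in the gas phase.

I go through the guesses one by one. On the position of the saddle point: the blind forecast that the transition state would be late holds: the transition state is late. On the ring bond: the blind forecast of 2.30 Å for C1-C7 at the transition state came out 0.33 Å too long. On the bond from the methyl carbon to hydrogen: the forecast of 1.50 Å for C6-H6 came out 0.59 Å too short. On the energy: the blind forecast of 75.0 kcal/mol for the barrier in electronic energy above the minimum at the reactant end of the path at ωB97M-V/def2-TZVP//B3LYP-D3(BJ)/def2-SVP in the gas phase came out 21.9 kcal/mol too low.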